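`C[C:4](C)=[CH2:1].C[C:5]1([OH:7])O[O:8]1`

Let us draw the ring in which the bonds change, atom by atom: C1, H7, O7, C5, O8, C4, and back to C1. At the saddle point these reacting atoms form a ring of six atoms. The alkene is `C[C:4](C)=[CH2:1]`, with C1 as its methylene end and C4 carrying two methyl groups. Its partner is `C[C:5]1([OH:7])O[O:8]1`, a three-membered ring of one carbon and two oxygens, where C5 also holds a methyl group and the hydroxyl group made of O7 and H7.

Now we read the changes off the product, `C[C:4](C)([O:8]O[C:5](C)=[O:7])[CH3:1]`. C1-H7 forms and C4-O8 forms. O7-H7 breaks and C5-O8 breaks, so the small ring opens. C5-O7 rises to a double bond, and C4-C1 drops to a single bond. The oxygen-oxygen link is drawn on both sides of the arrow, and we leave it alone.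

All of this is drawn as one step, so our questions are about one saddle point. How high does it lie above the two molecules? And how does that number depend on the level we name with it? We need a convention here: barriers are counted from the separated molecules; unless something else is named they are given in electronic energy, in the gas phase, at B3LYP-D3(BJ)/def2-SVP.

The geometry's own level comes first, and there we find a barrier in electronic energy above the separated molecules at B3LYP-D3(BJ)/def2-SVP in the gas phase that comes to 24.3 kcal/mol. Next we keep those structures and take a single point at each of two other levels. For the level whose name stands closest to the geometry's own, the calculation gives a barrier in electronic energy above the separated molecules at B3LYP/def2-SVP//B3LYP-D3(BJ)/def2-SVP in the gas phase that comes to 29.7 kcal/mol. As a shift, set against B3LYP-D3(BJ)/def2-SVP, B3LYP/def2-SVP//B3LYP-D3(BJ)/def2-SVP raises the barrier, counted from the separated molecules, by 5.4 kcal/mol, both in electronic energy in the gas phase. Then we change both the functional and the basis set, and we write on the board a barrier in electronic energy above the separated molecules at ωB97M-V/def2-TZVP//B3LYP-D3(BJ)/def2-SVP in the gas phase that comes to 32.1 kcal/mol. For this last level, set against B3LYP-D3(BJ)/def2-SVP, ωB97M-V/def2-TZVP//B3LYP-D3(BJ)/def2-SVP raises the barrier, counted from the separated molecules, by 7.8 kcal/mol, both in electronic energy in the gas phase.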